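At the reactant end of the path, every bond stands as drawn in the two partners. One partner is `COC[NH2+:6][BH3-:9]`: N6 carries a methoxymethyl group, the hydrogen H6 and a second hydrogen, and it is bonded to boron B9, which carries H9 and two further hydrogens. As drawn, N6 bears a formal positive charge and B9 a formal negative one. The other partner is `C[C@@H](F)[CH:7]=[O:8]`: its carbonyl group joins C7 to O8, and C7 is attached to a carbon that bears fluorine and a methyl group. The whole change as drawn is `COC[NH2+:6][BH3-:9].C[C@@H](F)[CH:7]=[O:8]>>COC[NH:6][BH2:9].C[C@@H](F)[CH2:7][OH:8]`. As drawn, from left to right, this step is a transfer of two hydrogens from an amine borane to a carbonyl group.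

Reading the two sides against each other, H9 moves from B9 to C7, and H6 moves from N6 to O8. Two bonds form, H6-O8 and H9-C7, and two break, H6-N6 and B9-H9. The C7-O8 double bond drops to a single bond. On the right stand `C[C@@H](F)[CH2:7][OH:8]`, with a hydroxyl group at O8, and `[BH2:9][NH:6]COC`, in which N6 and B9 stay joined and the formal charges are gone. None of the bonds at the fluorine-bearing carbon stands among those that form or break.

Throughout, energies are given in electronic energy at B3LYP-D3(BJ)/def2-SVP in the gas phase and a barrier is counted from the complex of the two partners, unless something else is named. For the changing bonds, the bond orders are of Wiberg's kind, in the IAO basis. The drawn structures fix which bonds change; they leave open where along the path the transition state falls, what energy it takes to reach it, and how far the bonds that change have come there.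

The atoms to look at on the way are H9, with its neighbours B9 and C7, and H6, with its neighbours N6 and O8. 26% of the way along the stretch of the path in which the bonds change, the electronic energy at B3LYP-D3(BJ)/def2-SVP in the gas phase lies 7.6 kcal/mol above the complex of the two partners; H6-O8 measures 1.58 Å (bond order 0.14), H9-C7 measures 1.61 Å (0.23), H6-N6 measures 1.06 Å (0.75), B9-H9 measures 1.28 Å (0.71).

Where does the transition state lie? The transition state lies at 37% of the stretch of the path in which the bonds change. How high does it stand? The calculation gives an 8.6 kcal/mol barrier above the complex of the two partners, in electronic energy at B3LYP-D3(BJ)/def2-SVP in the gas phase. Beside it stands a 12.3 kcal/mol barrier above the complex of the two partners, in electronic energy at ωB97M-V/def2-TZVP//B3LYP-D3(BJ)/def2-SVP in the gas phase. How far have the four bonds come at that saddle point? Early or late is judged here by the bond orders: on average the four forming and breaking bonds have come 35% of their way at the transition state (early under 40%, late over 60%), which makes it early; the place on the way, in per cent of the stretch, is a second measure. The path has a single stage.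

The same four bonds, H6-O8, H9-C7, H6-N6 and B9-H9, can be read once more at a point near the close of the stretch. 99% of the way along the stretch of the path in which the bonds change, the electronic energy at B3LYP-D3(BJ)/def2-SVP in the gas phase lies 13.0 kcal/mol below the complex of the two partners; H6-O8 measures 0.97 Å (bond order 0.81), H9-C7 measures 1.11 Å (0.90), H6-N6 measures 1.97 Å (0.06), B9-H9 measures 2.12 Å (0.04). At 99% of that stretch the path is not yet at its end: the energy there lies 5.0 kcal/mol above the minimum at the product end of the path. For the step, the calculation finds a -18.0 kcal/mol reaction energy between the minima at the two ends of the path, in electronic energy at B3LYP-D3(BJ)/def2-SVP in the gas phase.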